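Which bonds change when the nitrile oxide that carries chlorine meets trifluoroacetone, and how far is the barrier of that step corrected?

Let us take it slowly, with the structures in front of us. Start from the ring of five reacting atoms at the saddle point, the ring in which the bonds change, and read its atoms off the reaction as drawn: `Cl[C:5]#[N+:9][O-:3].C[C:6](C(F)(F)F)=[O:4]>>C[C@@:6]1(C(F)(F)F)[O:3][N:9]=[C:5](Cl)[O:4]1`. As drawn, from left to right, this step is a 1,3-dipolar cycloaddition of a nitrile oxide to a carbonyl group.

The five atoms are O3, N9 and C5 from the left-hand molecule, and O4 and C6 from the right-hand one. Take the left-hand molecule. It is an unbranched chain: a chlorine on C5, C5 joined to N9 by a triple bond, and N9 joined to O3. N9 carries a formal positive charge and O3 a formal negative one, so the molecule as a whole is neutral.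

The right-hand molecule is a ketone. C6 is its carbonyl carbon, joined to O4 by a double bond, and C6 also carries a methyl group and a trifluoromethyl group.

Now the changes. Two bonds form. C5-O4 forms between the carbon that holds the chlorine and the carbonyl oxygen. O3-C6 forms between the oxygen of the nitrile oxide and the carbonyl carbon. C5-N9 drops from a triple to a double bond, and O4-C6 drops to a single bond. The chlorine, the methyl group and the trifluoromethyl group stay where they stand.

What is new in the product is a neutral five-membered ring, closed by both new bonds, with no formal charge left. C5 now bears the chlorine, O4 and a double bond to N9. C6 now bears O3 and O4 beside its two carbon groups, and it is drawn with a defined configuration.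

Counted from the separated molecules; in this class two molecules meet at the saddle point; all at B3LYP-D3(BJ)/def2-SVP, geometries and harmonic frequencies too, as ideal gases at 298.15 K and 1 atm each. From electronic to Gibbs free energy a barrier adds three changes: zero-point energy, thermal enthalpy, and entropy times minus the temperature. 4.4 kcal/mol in electronic energy, 19.4 kcal/mol in free energy: a correction of +15.0 kcal/mol. By itself the entropy term is +15.1 kcal/mol: two molecules that moved freely are one unit at the saddle point, and that motion is now vibration. Four in five of 47 counted reactions of the class show a correction from +12.7 kcal/mol to +14.8 kcal/mol, median +13.7 kcal/mol; here it lies over that range. What to try on a further reaction of the class: add 13.7 kcal/mol, allow a margin of 1.1 kcal/mol; at least four cases in five stayed inside that. This reaction's own sum, 18.1 kcal/mol, misses the computed 19.4 kcal/mol by 1.3 kcal/mol: outside the margin.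

How often such an estimate holds was counted on some computed cases of the class; for further cases it may hold less often.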